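One group changes between the two alkynes: `CC#Cc1ccc(Cl)cc1` carries a 4-chlorophenyl group where `CC#CC(F)F` carries a difluoromethyl group. Everything else is common to the pair, the methyl group on the other alkyne carbon and the partner `C=[N+]=[N-]` alike. For the 4-chlorophenyl member the step is drawn as `[CH2:4]=[N+:5]=[N-:1].C[C:7]#[C:6]c1ccc(Cl)cc1>>C[C:7]1=[C:6](c2ccc(Cl)cc2)[N:1]=[N:5][CH2:4]1`, and the difluoromethyl member differs from it only in the group on C6. Two bonds form: C4-C7 joins the methylene end of the partner to the alkyne carbon with the methyl group, and N1-C6 joins its terminal nitrogen to the alkyne carbon with the varied group. The varied group stands directly on C6, an atom that gains a bond; C7, the atom that gains the other new bond, lies next to C6.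

What does a change at this position do to the barrier? Does N1-C6, the bond at the varied position, differ between the members at the transition state, and does C4-C7, one atom further off, differ as well? How evenly do the two new bonds change in each member, and where does each step end?

Here the level is ωB97M-V/def2-TZVP//B3LYP-D3(BJ)/def2-SVP in the gas phase, energies are told in electronic energy and a barrier is measured from the complex of the two partners, save where something else is named. Between the two members, from the difluoromethyl member to the 4-chlorophenyl member the barrier in electronic energy above the complex of the two partners at ωB97M-V/def2-TZVP//B3LYP-D3(BJ)/def2-SVP in the gas phase goes up by 3.9 kcal/mol, from 19.0 kcal/mol to 22.9 kcal/mol.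

The transition states come next. Bond orders are Wiberg bond orders in the IAO basis, at B3LYP-D3(BJ)/def2-SVP. The bond to ask about is N1-C6, which ends on the varied carbon; then comes C4-C7, at the neighbouring alkyne carbon. How far has each come? The two members are about the same in the mean share of their change in bond order that the two forming bonds have made, the share of its change in bond order that C4-C7 has made and the share of its change in bond order that N1-C6 has made, all at the transition state. As for the place on the path, the transition state is early in both members. On how evenly the two bonds change, the synchronicity at the transition state of the 4-chlorophenyl member, 0.71, is smaller than that at the transition state of the difluoromethyl member, 0.81. Both steps end in a ring closed through C4-C7 and N1-C6, and the reaction energy in electronic energy between the minima at the two ends of the path at ωB97M-V/def2-TZVP//B3LYP-D3(BJ)/def2-SVP in the gas phase for the 4-chlorophenyl member, -51.4 kcal/mol, is higher than that for the difluoromethyl member, -54.7 kcal/mol.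

The same two barriers can be read again from the geometry optimisations. The difluoromethyl member shows a barrier for the difluoromethyl member of 17.8 kcal/mol in electronic energy above the complex of the two partners at B3LYP-D3(BJ)/def2-SVP in the gas phase. The 4-chlorophenyl member shows a barrier for the 4-chlorophenyl member of 20.7 kcal/mol in electronic energy above the complex of the two partners at B3LYP-D3(BJ)/def2-SVP in the gas phase.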